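`N#CC[C:7](CC#N)=[S+:4][O-:6].c1coc(C[C:1]#[CH:3])n1`

Two cyanomethyl groups sit on the reacting carbon C7 in the step `N#CC[C:7](CC#N)=[S+:4][O-:6].c1coc(C[C:1]#[CH:3])n1>>N#CC[C:7]1(CC#N)[S:4][O:6][CH:3]=[C:1]1Cc1ncco1`. C7 is double-bonded to S4, which carries a formal positive charge and holds O6, the atom with the formal negative charge. In the other molecule, C1 and C3 are the two ends of a terminal triple bond: C3 bears a hydrogen, and C1 bears a methylene group that links it to an oxazole ring. As drawn, from left to right, this step is a 1,3-dipolar cycloaddition of a sulfine (a thiocarbonyl oxide) to an alkyne.

Two bonds form, C7-C1 and O6-C3. C7-S4 drops to a single bond, and C1-C3 is a double bond in the drawn product. At the saddle point the reacting atoms C7, S4, O6, C3 and C1 form a ring of five atoms. This saddle point and the minima on both sides were optimised at B3LYP-D3(BJ)/def2-SVP; each further level named here is a single point on those structures. The level is B3LYP-D3(BJ)/def2-SVP in the gas phase and the energies are given in electronic energy, unless something else is named; a barrier is counted from the separated molecules.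

How high is the barrier at each level, and how far apart do the numbers lie? The step starts from a barrier of 8.0 kcal/mol in electronic energy above the separated molecules at B3LYP-D3(BJ)/def2-SVP in the gas phase. The first single point gives a barrier of 13.4 kcal/mol in electronic energy above the separated molecules at ωB97X-D/def2-SVP//B3LYP-D3(BJ)/def2-SVP in the gas phase. The second gives a barrier of 16.4 kcal/mol in electronic energy above the separated molecules at ωB97X-D/6-311+G(d,p)//B3LYP-D3(BJ)/def2-SVP in the gas phase. The third gives a barrier of 12.1 kcal/mol in electronic energy above the separated molecules at M06-2X/6-31G(d)//B3LYP-D3(BJ)/def2-SVP in the gas phase. The fourth gives a barrier of 17.0 kcal/mol in electronic energy above the separated molecules at PBE0-D3(BJ)/def2-TZVP//B3LYP-D3(BJ)/def2-SVP in the gas phase.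

What does each level give for the overall change from the two molecules to the ring product? The optimisation level itself gives a -68.1 kcal/mol reaction energy in electronic energy between the separate, relaxed molecules of the two sides at B3LYP-D3(BJ)/def2-SVP in the gas phase. The first single point gives a -72.4 kcal/mol reaction energy in electronic energy between the separate, relaxed molecules of the two sides at ωB97X-D/def2-SVP//B3LYP-D3(BJ)/def2-SVP in the gas phase. The second gives a -64.0 kcal/mol reaction energy in electronic energy between the separate, relaxed molecules of the two sides at ωB97X-D/6-311+G(d,p)//B3LYP-D3(BJ)/def2-SVP in the gas phase. The third gives a -71.9 kcal/mol reaction energy in electronic energy between the separate, relaxed molecules of the two sides at M06-2X/6-31G(d)//B3LYP-D3(BJ)/def2-SVP in the gas phase. The fourth gives a -57.3 kcal/mol reaction energy in electronic energy between the separate, relaxed molecules of the two sides at PBE0-D3(BJ)/def2-TZVP//B3LYP-D3(BJ)/def2-SVP in the gas phase.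

What separates each single point from the level of the geometry? The barriers answer this one level at a time, in the order used above. For the first single point, in electronic energy in the gas phase, the change from B3LYP-D3(BJ)/def2-SVP to ωB97X-D/def2-SVP//B3LYP-D3(BJ)/def2-SVP raises the barrier, counted from the separated molecules, by 5.3 kcal/mol. For the second, in electronic energy in the gas phase, the change from B3LYP-D3(BJ)/def2-SVP to ωB97X-D/6-311+G(d,p)//B3LYP-D3(BJ)/def2-SVP raises the barrier, counted from the separated molecules, by 8.3 kcal/mol. For the third, in electronic energy in the gas phase, the change from B3LYP-D3(BJ)/def2-SVP to M06-2X/6-31G(d)//B3LYP-D3(BJ)/def2-SVP raises the barrier, counted from the separated molecules, by 4.1 kcal/mol. For the fourth, in electronic energy in the gas phase, the change from B3LYP-D3(BJ)/def2-SVP to PBE0-D3(BJ)/def2-TZVP//B3LYP-D3(BJ)/def2-SVP raises the barrier, counted from the separated molecules, by 8.9 kcal/mol. Outside that comparison, ωB97M-V/def2-TZVP, which benchmarks usually find more accurate, gives this step a barrier of 20.3 kcal/mol and a reaction energy of -56.0 kcal/mol on the same geometries.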